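In `COC(=O)[N:3]=[N+:7]=[N-:9].c1coc(C[C:2]#[CH:6])n1>>COC(=O)[n:3]1[n:7][n:9][cH:6][c:2]1Cc1ncco1`, the bonds to be made are N3-C2 and N9-C6, and as drawn no bond breaks. N3 is the azide nitrogen attached to the carbonyl carbon, and N9 is the terminal azide nitrogen. C2 is the alkyne carbon attached to the methylene group, and C6 is the alkyne carbon that carries hydrogen. The two new bonds join the two molecules at both ends, so a five-membered ring closes through N3, N7, N9, C6 and C2. C2-C6, drawn as a triple bond on the left, and N7-N9 both stand in that ring on the right. The step drawn here, read from left to right, is a 1,3-dipolar cycloaddition of an azide to an alkyne.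

The saddle point and the minima on both sides were optimised at B3LYP-D3(BJ)/def2-SVP, and every other level here is a single point on those geometries. How high is the barrier to this ring closure, and what reaction energy separates the two sides? How far do those numbers differ from one level to the next?

What follows is electronic energy at B3LYP-D3(BJ)/def2-SVP in the gas phase, with each barrier counted from the separated molecules, wherever nothing else is named. The geometry's own level yields a barrier of 11.5 kcal/mol at B3LYP-D3(BJ)/def2-SVP in the gas phase, in electronic energy, above the separated molecules. For the step as a whole it yields a reaction energy of -70.1 kcal/mol at B3LYP-D3(BJ)/def2-SVP in the gas phase, in electronic energy, between the separate, relaxed molecules of the two sides.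

The first single point assigns the step a barrier of 18.5 kcal/mol at M06-2X/6-311+G(d,p)//B3LYP-D3(BJ)/def2-SVP in the gas phase, in electronic energy, above the separated molecules. With B3LYP-D3(BJ)/def2-SVP as the reference, M06-2X/6-311+G(d,p)//B3LYP-D3(BJ)/def2-SVP gives a barrier, counted from the separated molecules, that is 7.0 kcal/mol higher, in electronic energy in the gas phase. Between the two sides it places a reaction energy of -67.9 kcal/mol at M06-2X/6-311+G(d,p)//B3LYP-D3(BJ)/def2-SVP in the gas phase, in electronic energy, between the separate, relaxed molecules of the two sides.

The next two single points share one functional and differ in basis set. The first of this pair assigns a barrier of 19.0 kcal/mol at ωB97X-D/6-311+G(d,p)//B3LYP-D3(BJ)/def2-SVP in the gas phase, in electronic energy, above the separated molecules. With B3LYP-D3(BJ)/def2-SVP as the reference, ωB97X-D/6-311+G(d,p)//B3LYP-D3(BJ)/def2-SVP gives a barrier, counted from the separated molecules, that is 7.5 kcal/mol higher, in electronic energy in the gas phase. Its figure for the two sides is a reaction energy of -69.2 kcal/mol at ωB97X-D/6-311+G(d,p)//B3LYP-D3(BJ)/def2-SVP in the gas phase, in electronic energy, between the separate, relaxed molecules of the two sides. Its partner has a barrier of 16.5 kcal/mol at ωB97X-D/def2-SVP//B3LYP-D3(BJ)/def2-SVP in the gas phase, in electronic energy, above the separated molecules. With B3LYP-D3(BJ)/def2-SVP as the reference, ωB97X-D/def2-SVP//B3LYP-D3(BJ)/def2-SVP gives a barrier, counted from the separated molecules, that is 5.0 kcal/mol higher, in electronic energy in the gas phase. For the two sides, that partner has a reaction energy of -75.8 kcal/mol at ωB97X-D/def2-SVP//B3LYP-D3(BJ)/def2-SVP in the gas phase, in electronic energy, between the separate, relaxed molecules of the two sides.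

The remaining single point brings a further functional and a further basis set, and it assigns a barrier of 16.5 kcal/mol at PBE0-D3(BJ)/def2-TZVP//B3LYP-D3(BJ)/def2-SVP in the gas phase, in electronic energy, above the separated molecules. With B3LYP-D3(BJ)/def2-SVP as the reference, PBE0-D3(BJ)/def2-TZVP//B3LYP-D3(BJ)/def2-SVP gives a barrier, counted from the separated molecules, that is 5.0 kcal/mol higher, in electronic energy in the gas phase. Its figure for the two sides is a reaction energy of -71.4 kcal/mol at PBE0-D3(BJ)/def2-TZVP//B3LYP-D3(BJ)/def2-SVP in the gas phase, in electronic energy, between the separate, relaxed molecules of the two sides.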